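`Clc1ccc([CH:4]=[N+:9]=[N-:3])cc1.C[C:6]#[C:7]Br>>C[C:6]1=[C:7](Br)[C@@H:4](c2ccc(Cl)cc2)[N:9]=[N:3]1`

`COC(=O)[CH:4]=[N+:9]=[N-:3].C[C:6]#[C:7]Br>>COC(=O)[C@H:4]1[N:9]=[N:3][C:6](C)=[C:7]1Br`

The pair shown is made of two reactions of a single class: from left to right as drawn, a 1,3-dipolar cycloaddition of a diazo compound to an alkyne each time.

The 4-chlorophenyl member and the methoxycarbonyl member differ in a single group, the one on C4, and each takes its name from that group. On the left-hand side of each reaction stand two separate molecules. One is a diazo compound, with a chain of C4, N9 and N3 in which C4 carries a hydrogen and the changed group. The other is the same alkyne in both members, with a methyl group on C6 and a bromine on C7. On the right-hand side stands one molecule, with C4, N9, N3, C6 and C7 closed into a ring of five atoms. Two new bonds make that ring: C4-C7 forms, and N3-C6 forms. C4-N9 drops to a single bond. C7-C6, a triple bond on the left, is a double bond on the right. No bond between these atoms is gone outright. The changed group sits directly on C4, one of the atoms whose bonds change: on the diazo carbon at the left, and on the ring carbon between N9 and C7 at the right.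

A difference of 1.0 kcal/mol or less is too close to call; above that, the lower reaction energy is the more negative or less positive one; neither kind of energy has structures of its own: structures and harmonic frequencies are those of B3LYP-D3(BJ)/def2-SVP; neither the level nor the medium changes: each number is a reaction energy at B3LYP-D3(BJ)/def2-SVP in the gas phase; both reaction energies are defined alike: the difference between the separate, relaxed molecules of the two sides, with the left-hand side subtracted; the conditions behind a free energy are an ideal gas at 1 atm for each molecule, and 298.15 K; both reactions join two molecules into one; the entropy lost with the free motion of two molecules enters only the free energy, with a plus sign.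

In electronic energy, -53.7 kcal/mol is computed as the reaction energy of the 4-chlorophenyl member, -49.3 kcal/mol as that of the methoxycarbonyl member: the 4-chlorophenyl member is lower in reaction energy by 4.4 kcal/mol.

For the reaction energy in free energy the calculation returns -37.9 kcal/mol for the 4-chlorophenyl member and -33.3 kcal/mol for the methoxycarbonyl member; the difference comes to 4.6 kcal/mol, and the lower value belongs to the 4-chlorophenyl member.

Run the methoxycarbonyl member's reaction forwards and the 4-chlorophenyl member's backwards, on paper: the energy of that exchange is the methoxycarbonyl member's reaction energy less the 4-chlorophenyl member's.

From electronic energy to free energy, +15.8 kcal/mol is the shift of the 4-chlorophenyl member's reaction energy and +16.0 kcal/mol that of the methoxycarbonyl member's: the difference goes from +4.4 kcal/mol to +4.6 kcal/mol, a change of 0.2 kcal/mol.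

The count for this class covers 329 pairs built from 315 reactions: a reaction energy shifts by 17.5 kcal/mol in the median, a difference by 0.5 kcal/mol (sizes only); eight in ten differences change by 1.3 kcal/mol at most; 261 pairs can be ranked in electronic energy, and in free energy the ranking is unchanged in 231, reversed in none and lost, as too close, in 30; this pair was itself counted.

On a further pair from this class, take the difference as it stands in electronic energy and use that value in free energy: eight pairs out of ten stay within 1.3 kcal/mol; the ranking is kept in 231 of 261 ranked pairs; one reaction energy alone shifts by 17.5 kcal/mol in the median, at least double the 0.5 kcal/mol of a difference; whether the harmonic treatment is right in itself, these counts do not say.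

This pair: a change of 0.2 kcal/mol in the difference, within the 1.3 kcal/mol that covers eight pairs in ten; the ranking is the same both times: the 4-chlorophenyl member lies lower in electronic energy and in free energy.

How often such an estimate holds was counted on some computed cases of the class; for further cases it may hold less often.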